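Before any barrier is quoted, what can be read off the two molecules as drawn? The azide `N#CC[N:8]=[N+:1]=[N-:2]` carries a cyanomethyl group on N8, and N8 is joined through the central N1 to the terminal N2. The alkyne `COC(=O)[C:5]#[C:6]C(F)(F)F` has a methyl ester group on C5 and a trifluoromethyl group on C6. In the product `COC(=O)[c:5]1[n:2][n:1][n:8](CC#N)[c:6]1C(F)(F)F` a five-membered ring holds N8, N1, N2, C5 and C6. Two new bonds close it: N8-C6 forms, and N2-C5 forms. The nitrogen with the cyanomethyl group thus ends up next to the carbon with the trifluoromethyl group, and the terminal nitrogen next to the carbon with the ester group. C6-C5, drawn as a triple bond in the alkyne, becomes a ring bond of the product.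

What has to be settled before an energy means anything? The convention has to be fixed, and it is this: what follows is electronic energy at B3LYP-D3(BJ)/def2-SVP in the gas phase wherever nothing else is named, with each barrier counted from the separated molecules. The saddle point and the minima on both sides were optimised at that level; every other level enters as a single point on those structures.

Two questions are then open. By how much does the barrier of this one step differ when another level is put on the same structures? And how high is the barrier at each level?

The shifts come first, starting with the plain relative of the geometry's own level: going from B3LYP-D3(BJ)/def2-SVP to B3LYP/6-31G(d)//B3LYP-D3(BJ)/def2-SVP, in electronic energy in the gas phase, raises the barrier, counted from the separated molecules, by 6.1 kcal/mol. For the next name in the row, going from B3LYP-D3(BJ)/def2-SVP to M06-2X/6-311+G(d,p)//B3LYP-D3(BJ)/def2-SVP, in electronic energy in the gas phase, raises the barrier, counted from the separated molecules, by 5.1 kcal/mol. Three range-separated levels remain. With the first of them, going from B3LYP-D3(BJ)/def2-SVP to ωB97X-D/def2-SVP//B3LYP-D3(BJ)/def2-SVP, in electronic energy in the gas phase, raises the barrier, counted from the separated molecules, by 3.7 kcal/mol. Keeping that name and changing the basis set, going from B3LYP-D3(BJ)/def2-SVP to ωB97X-D/6-311+G(d,p)//B3LYP-D3(BJ)/def2-SVP, in electronic energy in the gas phase, raises the barrier, counted from the separated molecules, by 6.0 kcal/mol. For the last level, going from B3LYP-D3(BJ)/def2-SVP to ωB97M-V/def2-TZVP//B3LYP-D3(BJ)/def2-SVP, in electronic energy in the gas phase, raises the barrier, counted from the separated molecules, by 5.9 kcal/mol.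

How high, then, does the saddle point of this cycloaddition stand in each case? Side by side, the barrier in electronic energy above the separated molecules in the gas phase, always with the saddle point and the minima on both sides as optimised at B3LYP-D3(BJ)/def2-SVP, comes to 8.0 kcal/mol at B3LYP-D3(BJ)/def2-SVP, 14.1 kcal/mol at B3LYP/6-31G(d), 13.1 kcal/mol at M06-2X/6-311+G(d,p), 13.9 kcal/mol at ωB97M-V/def2-TZVP, 14.0 kcal/mol at ωB97X-D/6-311+G(d,p) and 11.7 kcal/mol at ωB97X-D/def2-SVP.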